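How high is the barrier when a palladium alkyl hands a hydrogen to its metal? The step is drawn here.

`[Pd:2]([C@@H:3]([CH2:4]c1ncc(N2C[C@H]3[C@@H]2CNC3)cc1)C(OC)=O)(<-[C:6]1N(c2c(cccc2C(C)C)C(C)C)C=CN1c1c(cccc1C(C)C)C(C)C)[Br:5]>>[PdH:2]<-1([Br:5])(<-[C:6]2N(C=CN2c2c(C(C)C)cccc2C(C)C)c2c(C(C)C)cccc2C(C)C)<-[CH:4](c2ncc(N3C[C@H]4[C@@H]3CNC4)cc2)=[CH:3]1C(OC)=O`

What happens here is a beta-hydride elimination at palladium. On Pd2, C3 carries a methyl ester, and C4 carries a pyridine ring that holds a fused azetidine and pyrrolidine pair through the azetidine nitrogen. Both geometries and energies rest on OrbMol v2, which is a neural network potential. The ligands on Pd2 at the start include a bis(diisopropylphenyl) imidazolylidene carbene and bromide. By the drawing, Pd2-H4 forms, and C4-H4 breaks; C4 joins Pd2 as part of the bound alkene. Though it is not drawn, at the start H4 and C4 are already held by Pd2, an agostic contact. At the start C3 stands across Pd2 from C6, at the end the former H4 from Br5, and no rearranged form was examined.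

A blind forecast came first, with a note on the starting form, the drawing and the kind of step, and no number. The forecaster judged the start already far along the path, needing no opened site and no rotation, only further stretching of C4-H4 and closure of the ring, and it therefore called the barrier small. It took Pd2-C3 as weakened by the strongly donating carbene opposite, while weakly holding bromide opposite the new hydride favoured a short, strong Pd2-H4 bond. The electron-poor pyridine ring made H4 somewhat easier to release. The new alkene, conjugated on both carbons, accepted back-donation well, though the carbene opposite and some strain offset part of that gain. With a carbon-hydrogen and a palladium-carbon bond traded for a palladium-hydrogen bond and an alkene contact, and the agostic stabilisation lost, it forecast a slightly uphill step. It placed the saddle point late, near the hydride product.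

The geometry comes first. In the first minimum C4-H4 is 1.19 Å, at the saddle point 1.68 Å, and on C4-H4 in the transition structure the forecaster offered 1.50 Å, which is 0.18 Å too short. Pd2-H4 is 1.56 Å at the saddle point and 1.53 Å in the second minimum, and the guess for Pd2-H4 in the transition structure, 1.60 Å, lay 0.04 Å too long. In the first minimum Pd2-C4 is 2.29 Å, at the transition state 2.21 Å. Pd2-C3 measures 2.13 Å at the saddle, against 2.03 Å in the first minimum and 2.26 Å in the second minimum. C3-C4 goes from 1.49 Å through 1.41 Å in the transition state to 1.37 Å. Pd2-Br5 passes from 2.44 Å in the first minimum to 2.51 Å at the saddle and to 2.55 Å in the second minimum. Pd2-C6 is 2.05 Å at the saddle point, against 2.09 Å in the first minimum and 2.01 Å in the second minimum. The bound alkene ends with its two groups on one side of the double bond.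

OrbMol v2 approximates ωB97M-V/def2-TZVPD, and a small network taught at this level on like steps corrected the electronic energies. The energies follow. Barriers start from the starting form, as gas-phase electronic energy. The path crosses a 4.0 kcal/mol barrier. One starting conformer lies behind the barrier. The guess of 4.5 kcal/mol for the barrier came out 0.5 kcal/mol too high. The second minimum sits 1.9 kcal/mol above the first, and the guess of 2.5 kcal/mol for end minus start proved 0.6 kcal/mol too high. One barrier of the step, forward or back, lies near the method's error. Zero-point energy is not part of the electronic energies, while a hydrogen moves in this step.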